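`c1ccc(C[NH2+:1][BH3-:9])cc1.C[CH:7]=[O:2]`

The nitrogen atom N1 of `[BH3-:9][NH2+:1]Cc1ccccc1` carries a benzyl group, the hydrogen H1 and one further hydrogen, and it is joined by a single bond to the boron atom B9. B9 carries three hydrogens, and H9 is one of them. As drawn, N1 bears a formal positive charge and B9 a formal negative charge, so the molecule as a whole is neutral. The benzyl group is a methylene unit that carries a phenyl ring, and its methylene carbon stands next to N1. The second reactant, `C[CH:7]=[O:2]`, is acetaldehyde. Its carbonyl carbon C7 carries a methyl group and one hydrogen and is joined by a double bond to the oxygen atom O2, which bears no hydrogen as drawn. With the reacting atoms labelled, the reaction reads `c1ccc(C[NH2+:1][BH3-:9])cc1.C[CH:7]=[O:2]>>c1ccc(C[NH:1][BH2:9])cc1.C[CH2:7][OH:2]`. H1 passes from nitrogen to oxygen: H1-N1 breaks and the new bond H1-O2 forms. In the same step, H9 passes from boron to carbon: B9-H9 breaks and the new bond H9-C7 forms, while C7-O2 drops to a single bond. Two neutral molecules result. One is benzylaminoborane, `[BH2:9][NH:1]Cc1ccccc1`, in which N1 keeps the benzyl group and its remaining hydrogen and stays bonded to B9. B9 keeps its two remaining hydrogens, and the drawn structure has formal charges on neither atom. The other is ethanol, `C[CH2:7][OH:2]`. Here C7 holds the methyl group, its original hydrogen and the former H9, and O2 holds the former H1 as the hydrogen of a hydroxyl group. The phenyl ring and the methylene unit stay unchanged in the boron product, and the methyl group stays on C7 in the alcohol.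
As drawn, this reaction is a transfer of two hydrogens from an amine borane to a carbonyl group; a card of that class is counted over 43 such reactions that we have computed ourselves, each with a path that joins its two ends; all of them pair ammonia borane or an amine borane with an aliphatic aldehyde. A barrier counts from the separated molecules; all energies are electronic, at ωB97M-V/def2-TZVP//B3LYP-D3(BJ)/def2-SVP in the gas phase. Eight of ten barriers of the card lie between 0.8 kcal/mol and 5.4 kcal/mol; the median is 2.9 kcal/mol. How far such an estimate carries, the members show: left out in turn and given the median of the others, they are missed by 1.8 kcal/mol on the mean; for 65% of them the estimate lies within two kcal/mol. The card's estimate for this reaction, made without it, comes to 2.9 kcal/mol. The calculation gives a barrier of 5.5 kcal/mol. Against the card's middle eight tenths this barrier lies at the span's upper edge. The estimate is 2.6 kcal/mol too low; this miss is larger than the card's mean error, 1.8 kcal/mol. At the saddle point, H1-O2: between 1.33 Å and 1.41 Å in eight of ten of the card's reactions, 1.38 Å by the card's estimate, 1.35 Å in the calculation; H9-C7: between 1.36 Å and 1.42 Å in eight of ten of the card's reactions, 1.40 Å by the card's estimate, 1.36 Å in the calculation; H1-N1: between 1.13 Å and 1.16 Å in eight of ten of the card's reactions, 1.14 Å by the card's estimate, 1.15 Å in the calculation; B9-H9: between 1.35 Å and 1.38 Å in eight of ten of the card's reactions, 1.37 Å by the card's estimate, 1.38 Å in the calculation. As judged by how far its bonds have changed, the saddle point is early.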